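Trust nothing here but the drawing, and begin with that: `CC(=O)O/[CH:7]=[CH:2]/[CH2:3][SiH2:6]C>>CC(=O)O[C@@H:7]([SiH2:6]C)[CH:2]=[CH2:3]`. On the left, C7 carries an acetate group through its oxygen and is doubly bonded to C2. C2 is joined to C3, a methylene carbon, and C3 holds the silicon atom Si6, which bears one methyl group and two hydrogens. On the right, Si6 sits on C7 and shares that carbon with the acetate oxygen, while C3 has become a methylene end doubly bonded to C2. C7 is now drawn as a stereocentre. The acetate group stays on C7 on both sides, and the methyl group and the two hydrogens stay on Si6. C2 itself carries one hydrogen on both sides and gains no new neighbour. C7, C2 and C3 make an unbranched chain of three carbons on both sides, so the silicon atom ends up at the other end of the same chain. The new bond is Si6-C7, and Si6-C3 is lost. In the drawing C3-C2 rises to a double bond and C2-C7 drops to a single bond.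

The step drawn here, read from left to right, is a 1,3-silyl shift of an allylsilane.

Energies and distances lie beyond a drawing and come from the calculation alone. Their terms come with them: unless something else is named, an energy here is an electronic energy at B3LYP-D3(BJ)/def2-SVP in the gas phase, and a barrier is counted from the minimum at the reactant end of the path. Charges are IAO charges and bond orders are Wiberg bond orders in the IAO basis.

How far does Si6 stand from C7, and from C3? 1% into the stretch of the path in which the bonds change, the electronic energy at B3LYP-D3(BJ)/def2-SVP in the gas phase stands at 28.2 kcal/mol above the minimum at the reactant end of the path; Si6-C7 is 2.80 Å long (bond order 0.03), Si6-C3 is 1.95 Å long (0.80).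

Keep the eye on Si6 and on its two partners, C3 and C7. What lengths and bond orders do Si6-C7 and Si6-C3 show at the middle of that stretch? 50% into that stretch the energy stands at 53.5 kcal/mol; Si6-C7 is 2.37 Å long (bond order 0.21), Si6-C3 is 2.31 Å long (0.28).

At 50% of that stretch the path is not yet at its end: the energy there lies 50.4 kcal/mol above the minimum at the product end of the path. The calculation gives a reaction energy in electronic energy between the minima at the two ends of the path at B3LYP-D3(BJ)/def2-SVP in the gas phase that comes to 3.1 kcal/mol.

Where does the transition state lie? The transition state comes at 53% of the stretch of the path in which the bonds change. Judged by how far the bond changes have come at the transition state, 51% on average (under 40% early, over 60% late), the transition state is central; the per cent of the stretch says where it lies on the way, which is another measure. The path runs in one stage.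

How high is it, then? The climb comes out as a barrier in electronic energy above the minimum at the reactant end of the path at B3LYP-D3(BJ)/def2-SVP in the gas phase that comes to 53.7 kcal/mol. Beside it stands a barrier in electronic energy above the minimum at the reactant end of the path at ωB97M-V/def2-TZVP//B3LYP-D3(BJ)/def2-SVP in the gas phase that comes to 52.0 kcal/mol.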